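`O=c1o[cH:4][cH:5][cH:6][c:3]1Cl.c1csc([C:9]#[CH:8])c1>>O=C1O[C@@H:4]2[CH:5]=[CH:6][C@@:3]1(Cl)[C:9](c1cccs1)=[CH:8]2`

`O=c1o[cH:4][cH:5][cH:6][c:3]1C(F)(F)F.c1csc([C:9]#[CH:8])c1>>O=C1O[C@H:4]2[CH:5]=[CH:6][C@:3]1(C(F)(F)F)[C:9](c1cccs1)=[CH:8]2`

Read from left to right, both reactions drawn here are of one class: each is a Diels-Alder reaction of a 2-pyrone with an alkyne.

The single change between the two structures is the group on C3 of the pyrone: the chloro member carries a chlorine atom there, and the trifluoromethyl member carries a trifluoromethyl group attached through its carbon. The pyrone is a six-membered ring of five carbons and one oxygen, with a carbonyl group beside the ring oxygen. Going round from the ring oxygen, one meets C4, C5, C6, C3 and the carbonyl carbon. The partner is the same in both members, a terminal alkyne bearing a thiophene ring: C8 is the terminal carbon and holds a hydrogen, while C9 is attached to the thiophene ring at a carbon next to sulfur.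

In both reactions two bonds form, C3-C9 and C4-C8, and no bond breaks. As drawn, C3-C6 and C5-C4 drop to single bonds, C6-C5 rises to a double bond, and C9-C8 drops from a triple to a double bond. The varied group therefore stands on an atom that gains a bond, at one end of the new C3-C9 link.

Each product is a bicyclic lactone with C3 and C4 as bridgeheads. Three two-atom bridges join them: C6-C5, C9-C8, and the carbonyl carbon with the ring oxygen. In the product, C3 holds the varied group and four single bonds, and C9 keeps the thiophene ring.

A gap is called only where it is larger than 1.0 kcal/mol; the numbers compared are electronic energies at B3LYP-D3(BJ)/def2-SVP; for either member a barrier is the height above the separated molecules; each structure is the one optimised in the gas phase, with the solvent model added by a single-point calculation.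

For the chloro member the barrier in the gas phase is 12.2 kcal/mol, for the trifluoromethyl member it is 14.1 kcal/mol, a gap of 1.9 kcal/mol with the chloro member as the lower.

In a conductor-like polarizable continuum model of acetonitrile one finds a barrier of 13.1 kcal/mol for the chloro member and of 14.1 kcal/mol for the trifluoromethyl member: the two lie 1.0 kcal/mol apart, too close to call.

The barriers move by +0.9 kcal/mol for the chloro member and by 0.0 kcal/mol for the trifluoromethyl member between the gas phase and the conductor-like model of acetonitrile; the gap between the two, counted as the trifluoromethyl member's barrier less the chloro member's, changes from +1.9 kcal/mol to +1.0 kcal/mol, by 0.9 kcal/mol.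

With 533 pairs of 315 reactions of this class counted, a barrier's move has a median size of 1.2 kcal/mol, a gap's move one of 0.5 kcal/mol, and eight of ten gaps move by no more than 0.9 kcal/mol; of the 344 pairs whose gap is called in the gas phase, the order in the conductor-like model of acetonitrile is the same in 308, the reverse in none and too close to call in 36; this pair is among those counted.

As for a further pair of this class, take the gap in the gas phase as the estimate of the gap in the conductor-like model of acetonitrile, usually to within 0.9 kcal/mol; a barrier by itself moves by 1.2 kcal/mol in the median, at least twice as far as a gap (0.5 kcal/mol); the 0.9 kcal/mol comes from the spread of the gaps' moves and says nothing of the error of the continuum model.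

Worked on this pair: a move of 0.9 kcal/mol, within the allowance of 0.9 kcal/mol; and the order that is called in the gas phase cannot be called in the conductor-like model of acetonitrile.

How often such an estimate holds was counted on some computed cases of the class; for further cases it may hold less often.

On the same geometries the more reliable ωB97M-V/def2-TZVP gives gas-phase barriers of 20.8 kcal/mol for the chloro member and 24.0 kcal/mol for the trifluoromethyl member. In acetonitrile, by the same solvent shifts as above, they become 21.7 kcal/mol for the chloro member and 24.0 kcal/mol for the trifluoromethyl member, so there the chloro member has the lower barrier.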